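Reading left to right, `O=[N+]([O-])c1ccc([C:1]2=[CH:7][C@@:11]3(Cl)[C:9](=O)[O:3][C@@H:5]2[CH:4]=[CH:2]3)cc1>>O=[C:9]=[O:3].O=[N+]([O-])c1ccc(-[c:1]2[cH:5][cH:4][cH:2][c:11](Cl)[cH:7]2)cc1`, two bonds have to break: C11-C9 and C5-O3. As drawn, from left to right, this step is a retro-Diels-Alder loss of carbon dioxide from the bicyclic adduct of a 2-pyrone and an alkyne. C9 keeps O3 and its carbonyl oxygen and leaves as carbon dioxide, and O3-C9 rises to a double bond. The carbons C1, C5, C4, C2, C11 and C7 stay joined in one ring, which in the product is a benzene ring with the chlorine on C11 and the nitrophenyl group on C1.

As a synthetic chemist I want one number for the climb to the saddle point, yet one saddle point can be quoted in several ways. How high is the climb? How far does the figure move when I count the energy another way, change the method or bring in a solvent? And where does the step end?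

The level is ωB97M-V/def2-TZVP//B3LYP-D3(BJ)/def2-SVP in the gas phase and the energies are given in electronic energy, unless something else is named; a barrier is counted from the reactant at its lowest located minimum. On that footing the step faces a barrier of 19.4 kcal/mol in electronic energy above the reactant at its lowest located minimum at ωB97M-V/def2-TZVP//B3LYP-D3(BJ)/def2-SVP in the gas phase.

Now for the kinds of energy, beginning with the vibrations. Zero-point energy is the vibrational energy that a molecule holds even in its lowest vibrational state. With that term included, the step faces a barrier of 17.7 kcal/mol in electronic energy with zero-point energy above the reactant at its lowest located minimum at ωB97M-V/def2-TZVP//B3LYP-D3(BJ)/def2-SVP in the gas phase. As enthalpy, the same saddle point carries a barrier of 17.9 kcal/mol in enthalpy above the reactant at its lowest located minimum at ωB97M-V/def2-TZVP//B3LYP-D3(BJ)/def2-SVP in the gas phase. In free energy it carries a barrier of 17.4 kcal/mol in free energy (harmonic, 1 atm) above the reactant at its lowest located minimum at ωB97M-V/def2-TZVP//B3LYP-D3(BJ)/def2-SVP in the gas phase. Treating the low modes after Grimme, it carries a barrier of 17.5 kcal/mol in free energy (low modes after Grimme, 1 atm) above the reactant at its lowest located minimum at ωB97M-V/def2-TZVP//B3LYP-D3(BJ)/def2-SVP in the gas phase. The standard state comes next: the harmonic treatment gives a barrier of 17.4 kcal/mol in free energy (harmonic, 1 M) above the reactant at its lowest located minimum at ωB97M-V/def2-TZVP//B3LYP-D3(BJ)/def2-SVP in the gas phase, and the Grimme treatment gives a barrier of 17.5 kcal/mol in free energy (low modes after Grimme, 1 M) above the reactant at its lowest located minimum at ωB97M-V/def2-TZVP//B3LYP-D3(BJ)/def2-SVP in the gas phase. The same walk can be made on the geometries' own footing: going from electronic energy to electronic energy with zero-point energy at B3LYP-D3(BJ)/def2-SVP in the gas phase lowers the barrier, counted from the reactant at its lowest located minimum, by 1.7 kcal/mol, and going from electronic energy to free energy (low modes after Grimme, 1 M) at B3LYP-D3(BJ)/def2-SVP in the gas phase lowers the barrier, counted from the reactant at its lowest located minimum, by 1.9 kcal/mol.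

Next I keep the structures and change the method. Keeping the structures of the saddle point and of the minima on both sides as B3LYP-D3(BJ)/def2-SVP gave them, the barrier in electronic energy above the reactant at its lowest located minimum in the gas phase is 14.7 kcal/mol at B3LYP-D3(BJ)/def2-SVP, 16.9 kcal/mol at PBE0-D3(BJ)/def2-TZVP, 18.2 kcal/mol at ωB97X-D/6-311+G(d,p), 18.3 kcal/mol at ωB97X-D/def2-TZVP and 19.4 kcal/mol at ωB97M-V/def2-TZVP. For a chemist who thinks in differences, going from B3LYP-D3(BJ)/def2-SVP to PBE0-D3(BJ)/def2-TZVP//B3LYP-D3(BJ)/def2-SVP, in electronic energy in the gas phase, raises the barrier, counted from the reactant at its lowest located minimum, by 2.2 kcal/mol, and going from B3LYP-D3(BJ)/def2-SVP to ωB97X-D/6-311+G(d,p)//B3LYP-D3(BJ)/def2-SVP, in electronic energy in the gas phase, raises the barrier, counted from the reactant at its lowest located minimum, by 3.5 kcal/mol. In the same way, going from B3LYP-D3(BJ)/def2-SVP to ωB97X-D/def2-TZVP//B3LYP-D3(BJ)/def2-SVP, in electronic energy in the gas phase, raises the barrier, counted from the reactant at its lowest located minimum, by 3.6 kcal/mol.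

Solvent comes last. Going from the gas phase to a conductor-like polarizable continuum model of acetonitrile at B3LYP-D3(BJ)/def2-SVP, in electronic energy, moves the barrier, counted from the reactant at its lowest located minimum, by 0.5 kcal/mol, which counts as about the same, and going from the gas phase to the SMD (solvation model based on density) continuum model of acetonitrile at B3LYP-D3(BJ)/def2-SVP, in electronic energy, moves the barrier, counted from the reactant at its lowest located minimum, by 0.4 kcal/mol, which counts as about the same. The second solvent comes in the same two models: going from the gas phase to a conductor-like polarizable continuum model of toluene at B3LYP-D3(BJ)/def2-SVP, in electronic energy, moves the barrier, counted from the reactant at its lowest located minimum, by 0.2 kcal/mol, which counts as about the same, and going from the gas phase to the SMD (solvation model based on density) continuum model of toluene at B3LYP-D3(BJ)/def2-SVP, in electronic energy, moves the barrier, counted from the reactant at its lowest located minimum, by 0.1 kcal/mol, which counts as about the same.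

That leaves the end of the step. The step ends at a -52.1 kcal/mol reaction energy in electronic energy between the minima at the two ends of the path at ωB97M-V/def2-TZVP//B3LYP-D3(BJ)/def2-SVP in the gas phase. The geometries' own method gives a -57.8 kcal/mol reaction energy in electronic energy between the minima at the two ends of the path at B3LYP-D3(BJ)/def2-SVP in the gas phase.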